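At the reactant end of the path stand two molecules, and the drawing is where a chemist starts: `FC(F)(F)O[c:9]1nc[cH:2][n:4][n:8]1.O=[N+]([O-])c1cccc([C:3]#[CH:6])c1>>O=[N+]([O-])c1cccc(-[c:3]2[c:9](OC(F)(F)F)nc[cH:2][cH:6]2)c1.[N:4]#[N:8]`. One partner is a six-membered ring with three nitrogens in it. C9 carries the trifluoromethoxy group and is bonded to N8 and to a ring nitrogen without a label. N8 is bonded to N4, and N4 is bonded to C2, which carries a hydrogen. The other partner is a terminal alkyne: C3 carries the nitrophenyl ring and C6 carries a hydrogen, with a triple bond between the two.

Compare the two sides of the arrow. C9-C3 and C2-C6 form, C9-N8 and N4-C2 break, and N8 and N4 leave as dinitrogen. What stays behind is a new six-membered ring with one nitrogen, and the trifluoromethoxy group is still on C9, now bonded to C3, the carbon that holds the nitrophenyl ring. That makes four bonds to follow.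

As drawn, from left to right, this step is a Diels-Alder reaction of a triazine or pyridazine with an alkyne in which dinitrogen leaves in the same kinetic step. From the saddle point the path followed at this level leads down to the aromatic ring and dinitrogen and passes the bicyclic adduct's geometry without stopping at a minimum.

Now the conventions for what comes. Here the level is B3LYP-D3(BJ)/def2-SVP in the gas phase, energies are told in electronic energy and a barrier is measured from the complex of the two partners, save where something else is named. Bond orders are Wiberg bond orders in the IAO basis and charges are IAO charges.

Begin with the atom pairs that must join, C9 with C3 and C2 with C6, and read the two bonds that must break beside them: 1% of the way along the stretch of the path in which the bonds change, the electronic energy at B3LYP-D3(BJ)/def2-SVP in the gas phase lies 18.1 kcal/mol above the complex of the two partners; C9-C3 measures 2.67 Å (bond order 0.06), C2-C6 measures 2.31 Å (0.13), C9-N8 measures 1.34 Å (1.35), N4-C2 measures 1.35 Å (1.40).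

Where does the transition state lie? The transition state comes at 16% of the stretch of the path in which the bonds change. How high does it stand? The saddle point carries a barrier of 26.4 kcal/mol above the complex of the two partners, in electronic energy at B3LYP-D3(BJ)/def2-SVP in the gas phase. Beside it stands a barrier of 30.1 kcal/mol above the complex of the two partners, in electronic energy at ωB97M-V/def2-TZVP//B3LYP-D3(BJ)/def2-SVP in the gas phase. How far have the bonds moved there? The four forming and breaking bonds have made 20% of their change in bond order at the transition state, on average: by that measure (under 40% early, over 60% late) it is early; where it lies on the way, in per cent of the stretch, is another measure. Which of the two new bonds has come further at that point? At the transition state, C9-C3 is less advanced than C2-C6.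

Do the four bonds change together or one after the other? Along the path C9-N8 lags behind C9-C3, and along the path C2-C6 changes before N4-C2. Along the path N4-C2 and C9-N8 change together. The path runs in two stages through a single transition state, with no minimum between them.

Now C9-N8 and N4-C2 are the bonds to read, alongside the new bonds at C3 and C6: 49% of the way along the stretch of the path in which the bonds change, the electronic energy at B3LYP-D3(BJ)/def2-SVP in the gas phase lies 9.3 kcal/mol below the complex of the two partners; C9-C3 measures 1.65 Å (bond order 0.88), C2-C6 measures 1.53 Å (0.99), C9-N8 measures 1.52 Å (0.89), N4-C2 measures 1.54 Å (0.89).

At 49% of that stretch the path is not yet at its end: the energy there lies 83.0 kcal/mol above the minimum at the product end of the path. The calculation gives a reaction energy that comes to -92.3 kcal/mol between the minima at the two ends of the path, in electronic energy at B3LYP-D3(BJ)/def2-SVP in the gas phase.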